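The forecaster could see the two drawn reactants, `C=[C:1]=[N:5][CH:4]=[CH2:3]` and `N[CH:6]=O`, the drawn product `C=[C:1](/[N:5]=[CH:4]\[CH3:3])[C:6](N)=O`, and which bonds change. It could see no energy, no geometry of the saddle point, no bond order and no charge.

The structures themselves say this. In the cumulated reactant C1 is doubly bonded to N5 and to a terminal methylene carbon, N5 is singly bonded to C4, and C4 is doubly bonded to the terminal carbon C3. In the amide C6 carries an amino group, a doubly bonded oxygen and the hydrogen H6. In the product the former H6 sits on C3, which has become a methyl carbon, and C6 is bonded to C1. C3-H6 forms, C6-C1 forms, and C6-H6 breaks. C1-N5 drops to a single bond, C4-N5 rises to a double bond, and C3-C4 drops to a single bond. The reacting atoms C1, N5, C4, C3, H6 and C6 make up a ring of six atoms at the transition state. The product side is one molecule.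

The forecaster pictured the step as a group transfer around this ring. The forecaster reasoned that C1 would be the electrophilic site of the cumulene. It reasoned that the amino group on C6 should make H6 hydridic, and that C6 should turn nucleophilic once H6 departs, a mistaken pairing, since losing H6 as a hydride would leave C6 electrophilic. The forecaster concluded that the polarities of the two partners would suit each other, so that bond formation at C1 should be assisted. The forecaster argued that a formyl bond to hydrogen should be strong, and that bringing two neutral closed-shell molecules into a ring should cost energy. The expected barrier would therefore be appreciable, but the forecaster thought that the polarity should keep it under that of a purely thermal hydrocarbon ene step. For the geometry the forecaster assumed that the transfer of H6 should be about midstream at the transition state, with C3-H6 expected to be stretched. The forecaster thought that C6-C1 should remain long there, since it expected heavy atoms to be slower to bond than the light hydrogen. The forecaster judged that an energy-releasing step with an appreciable barrier and two partly made bonds should have a central transition state.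

The RGD1 data set gives the saddle point and the energies: electronic energies at B3LYP-D3/TZVP in the gas phase, each side as the set optimised it, each molecule on its own. Ours, on the set's geometries, are the bond orders (Wiberg, IAO basis) and the IAO charges, at B3LYP-D3(BJ)/def2-SVP. The set assigned the saddle point to this reaction with a trained classifier, and it reports no path followed from it at a DFT level.

The geometry of the saddle point comes before the energies, and the hydrogen is the place to begin. The optimised structure has C3-H6 at 1.42 Å at the transition state, with C6-H6 at 1.35 Å on the side of the amide carbon. As to the new bond to hydrogen, the forecast of 1.55 Å for C3-H6 is 0.13 Å longer than the calculated value and counts as a hit. Between the two carbon atoms the saddle point shows C6-C1 at 2.18 Å. The forecast of 2.25 Å for C6-C1 is 0.07 Å longer than the calculated value and counts as a hit.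

The bond orders describe the same picture in another measure. Around H6 the analysis finds a C3-H6 bond order of 0.41 and a C6-H6 bond order of 0.47; C6-H6 and C3-H6 are about equally far along at the transition state. For the carbon-carbon contact, the bond order of C6-C1 at the transition state, 0.31, is smaller than that of C3-H6, 0.41. The three bonds of the heterodiene unit that change their order appear with a C1-N5 bond order of 1.54 at the transition state, a C4-N5 bond order of 1.41 and a C3-C4 bond order of 1.39. Expressed as shares of the whole change, C3-H6 has made 43% of its change in bond order, C6-H6 has made 47% of its change in bond order, and C6-C1 has made 32% of its change in bond order. The three forming and breaking bonds have made 41% of their change in bond order on average. On the position of the saddle point between the two sides, the blind forecast that the transition state would be central holds: the saddle point is central.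

The energies remain. Between reactants and product the data set has a -34.5 kcal/mol reaction energy. The way back meets a 71.6 kcal/mol reverse barrier above the product. In the forward direction the calculation gives a 37.2 kcal/mol barrier above the separate reactants. Here the blind forecast of 28.0 kcal/mol for the barrier lies 9.2 kcal/mol under the calculated value.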